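Which bonds change in the reaction `COC(=O)C[C:9]#[N+:2][S-:5].c1csc([CH:8]=[CH2:6])n1>>COC(=O)C[C:9]1=[N:2][S:5][CH2:6][C@@H:8]1c1nccs1`, where does the transition state lie, and how high is the barrier?

In `COC(=O)C[C:9]#[N+:2][S-:5]`, C9 carries a methylene group, and that methylene group leads on to a methyl ester group. C9 is joined by a triple bond to N2, which bears a formal positive charge. N2 is joined to S5, which bears a formal negative charge and has no other neighbour. In `c1csc([CH:8]=[CH2:6])n1`, C8 carries a thiazole ring, attached through the ring carbon that stands between the ring sulfur and the ring nitrogen, and C8 also holds one hydrogen. C6 is the terminal methylene carbon, joined to C8 by a double bond.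

Reading the two sides of the reaction against each other, two bonds form: C9-C8 and S5-C6. C9-N2 is drawn as a triple bond on the left and as a double bond on the right, and C8-C6 drops to a single bond. The product `COC(=O)C[C:9]1=[N:2][S:5][CH2:6][C@@H:8]1c1nccs1` has a five-membered ring holding one nitrogen and one sulfur. In that ring the thiazole ring stands on C8, and the methylene group with the ester stands on C9.

The step drawn here, read from left to right, is a 1,3-dipolar cycloaddition of a nitrile sulfide to an alkene.

The structures leave several matters open. What are the lengths and bond orders of C9-C8 and S5-C6 at a point on the climb, and what is the energy there? Where does the transition state lie, and how high is it? How many stages does the path have? What do the two new bonds look like at the close of the stretch in which the bonds change, and what is the energy of the whole step?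

The level is B3LYP-D3(BJ)/def2-SVP in the gas phase and the energies are given in electronic energy, unless something else is named; a barrier is counted from the complex of the two partners. The charges are IAO charges and the bond orders are of Wiberg's kind, in the IAO basis.

Look at the gaps between C9 and C8 and between S5 and C6, the two pairs of atoms that the new bonds join. In the calculation, at 26% of the stretch of the path in which the bonds change the electronic energy at B3LYP-D3(BJ)/def2-SVP in the gas phase is 8.1 kcal/mol above the complex of the two partners, with C9-C8 at 2.46 Å (bond order 0.12), S5-C6 at 2.69 Å (0.21).

Next comes the saddle point, the top of the climb. The transition state comes at 42% of the stretch of the path in which the bonds change. Judged by how far the bond changes have come, the transition state is early. The stages of the path are the next matter. The path has a single stage.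

The height of the saddle point is what the question asks for. The calculation finds a barrier of 9.8 kcal/mol in electronic energy above the complex of the two partners at B3LYP-D3(BJ)/def2-SVP in the gas phase. Beside it stands a barrier of 11.5 kcal/mol in electronic energy above the complex of the two partners at ωB97M-V/def2-TZVP//B3LYP-D3(BJ)/def2-SVP in the gas phase.

Now look at C9-C8 and S5-C6 again, at the close of the stretch in which the bonds change. There, at 100% of the stretch of the path in which the bonds change the electronic energy at B3LYP-D3(BJ)/def2-SVP in the gas phase is 23.9 kcal/mol below the complex of the two partners, with C9-C8 at 1.59 Å (bond order 0.91), S5-C6 at 2.05 Å (0.90). At 100% of that stretch the path is not yet at its end: the energy there lies 8.2 kcal/mol above the minimum at the product end of the path. The step has a reaction energy in electronic energy between the minima at the two ends of the path at B3LYP-D3(BJ)/def2-SVP in the gas phase that comes to -32.1 kcal/mol. For steps of this kind the more reliable ωB97M-V/def2-TZVP puts the reaction energy about 10 kcal/mol lower than B3LYP-D3(BJ)/def2-SVP does, which would make it about -42 kcal/mol for this step.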